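What is the barrier of this step, when several different numbers can all be quoted for it?

Start with the drawing, which reads `CC1(C)[CH:6]=[CH:8][CH:5]=[CH:4]1.NC(=O)[CH:3]=[CH2:1]>>CC1(C)[C@@H:6]2[CH:8]=[CH:5][C@H:4]1[C@@H:3](C(N)=O)[CH2:1]2`. On the left, C6 and C4 sit in a five-membered ring, and each is bonded to the ring carbon that bears two methyl groups. In the other molecule, C3 carries the carbamoyl group and C1 is a bare methylene end. The step drawn here, read from left to right, is a Diels-Alder reaction. Two bonds form, C6-C1 and C4-C3. C8-C5 rises to a double bond, while C6-C8, C5-C4 and C1-C3 each drop to a single bond. The path taken is the endo one, and at the transition state the reacting atoms form a ring of six atoms.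

What would someone expect from these structures alone? The forecaster assumed that the carbamoyl group would activate the alkene only weakly. The forecaster expected the two methyl groups to add a little to the barrier. For the reaction energy, the forecaster reasoned that trading two pi bonds for two new carbon-carbon single bonds should release a great deal of energy. The forecaster expected the new bicyclic skeleton and the methyl groups to take some of that back.

Now for the calculation. The setting, unless another is named: electronic energy, ωB97M-V/def2-TZVP//B3LYP-D3(BJ)/def2-SVP, the gas phase, with a barrier measured from the separated molecules. The calculation finds a barrier that comes to 16.2 kcal/mol in electronic energy above the separated molecules at ωB97M-V/def2-TZVP//B3LYP-D3(BJ)/def2-SVP in the gas phase. The blind forecast of 17.0 kcal/mol for the barrier in electronic energy above the separated molecules at ωB97M-V/def2-TZVP//B3LYP-D3(BJ)/def2-SVP in the gas phase turned out 0.8 kcal/mol too high, which counts as a hit.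

That is the bare electronic energy, and the other kinds stand on the same saddle point. Zero-point energy is the vibrational energy that a molecule keeps even in its lowest vibrational state. Including it leaves a barrier that comes to 17.9 kcal/mol in electronic energy with zero-point energy above the separated molecules at ωB97M-V/def2-TZVP//B3LYP-D3(BJ)/def2-SVP in the gas phase. Next on the ladder stands a barrier that comes to 17.1 kcal/mol in enthalpy above the separated molecules at ωB97M-V/def2-TZVP//B3LYP-D3(BJ)/def2-SVP in the gas phase. One rung up we meet a barrier that comes to 31.0 kcal/mol in free energy (harmonic, 1 atm) above the separated molecules at ωB97M-V/def2-TZVP//B3LYP-D3(BJ)/def2-SVP in the gas phase. The treatment of the low modes brings a barrier that comes to 31.3 kcal/mol in free energy (low modes after Grimme, 1 atm) above the separated molecules at ωB97M-V/def2-TZVP//B3LYP-D3(BJ)/def2-SVP in the gas phase. The standard state is the final change, and it gives a barrier that comes to 29.1 kcal/mol in free energy (harmonic, 1 M) above the separated molecules at ωB97M-V/def2-TZVP//B3LYP-D3(BJ)/def2-SVP in the gas phase. Its partner with the other low-mode treatment is a barrier that comes to 29.4 kcal/mol in free energy (low modes after Grimme, 1 M) above the separated molecules at ωB97M-V/def2-TZVP//B3LYP-D3(BJ)/def2-SVP in the gas phase.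

Every number so far starts from the separated molecules. The two partners also form a complex at the reactant end of the path, and that minimum is a starting point of its own. From there the calculation has a barrier that comes to 19.9 kcal/mol in electronic energy above the complex of the two partners at ωB97M-V/def2-TZVP//B3LYP-D3(BJ)/def2-SVP in the gas phase. The same saddle point, seen from that complex, also shows a barrier that comes to 25.5 kcal/mol in free energy (harmonic, 1 atm) above the complex of the two partners at ωB97M-V/def2-TZVP//B3LYP-D3(BJ)/def2-SVP in the gas phase.

Now, where does the step lead? The path ends with a -26.0 kcal/mol reaction energy in electronic energy between the minima at the two ends of the path at ωB97M-V/def2-TZVP//B3LYP-D3(BJ)/def2-SVP in the gas phase. The relaxed molecules show a -29.8 kcal/mol reaction energy in electronic energy between the separate, relaxed molecules of the two sides at ωB97M-V/def2-TZVP//B3LYP-D3(BJ)/def2-SVP in the gas phase. The blind forecast of -30.0 kcal/mol for the reaction energy in electronic energy between the separate, relaxed molecules of the two sides at ωB97M-V/def2-TZVP//B3LYP-D3(BJ)/def2-SVP in the gas phase turned out 0.2 kcal/mol too low, which counts as a hit.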